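`CC[N:6]=[N+:2]=[N-:4].C[C:7]#[C:5]C1OCCO1`

When I draw this up I look at what hangs on each reacting atom. The azide carries an ethyl group on N6; N2 in the middle bears the formal plus charge and N4 at the end bears the formal minus charge, and neither has a group on it. The alkyne has a methyl group on C7. On C5 it has a ring, attached through the carbon that lies between two oxygens. That ring has five atoms and is drawn alike on both sides of the reaction. The step as drawn is `CC[N:6]=[N+:2]=[N-:4].C[C:7]#[C:5]C1OCCO1>>CC[n:6]1[n:2][n:4][c:5](C2OCCO2)[c:7]1C`.

The step drawn here, read from left to right, is a 1,3-dipolar cycloaddition of an azide to an alkyne.

Two bonds form, N6-C7 and N4-C5. So the nitrogen with the ethyl group joins the carbon with the methyl group, and the bare terminal nitrogen joins the carbon with the oxygen ring. N6, N2, N4, C5 and C7 then close the new ring, with N2 between N6 and N4. In the drawn product the ethyl and methyl groups stand on neighbouring ring atoms, and C5 sits next to N4. C7-C5, drawn triple on the left, lies inside that new ring on the right, and so do N6-N2 and N2-N4. From the drawing alone I can say which atoms connect, and that is all; the energy and the distances along the way need the calculation.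

The level is B3LYP-D3(BJ)/def2-SVP in the gas phase, the energies are given in electronic energy and a barrier is counted from the complex of the two partners, unless something else is named. The charges are IAO charges and the bond orders are of Wiberg's kind, in the IAO basis.

How long are N6-C7 and N4-C5 near the start of the stretch in which they change, and where does the energy stand there? 3% into the stretch of the path in which the bonds change, the electronic energy at B3LYP-D3(BJ)/def2-SVP in the gas phase stands at 17.1 kcal/mol above the complex of the two partners; N6-C7 is 2.48 Å long (bond order 0.08), N4-C5 is 2.47 Å long (0.08).

How high is the barrier for the azide and the alkyne? The calculation arrives at a barrier that comes to 22.3 kcal/mol above the complex of the two partners, in electronic energy at B3LYP-D3(BJ)/def2-SVP in the gas phase. Beside it stands a barrier that comes to 25.0 kcal/mol above the complex of the two partners, in electronic energy at ωB97M-V/def2-TZVP//B3LYP-D3(BJ)/def2-SVP in the gas phase.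

Where on the way does the transition state lie? The transition state is reached at 29% of the stretch of the path in which the bonds change. Judged by how far the bond changes have come at the transition state, 21% on average (under 40% early, over 60% late), the transition state is early; the per cent of the stretch says where it lies on the way, which is another measure. The path runs in one stage.

How long are N6-C7 and N4-C5 on the other side of the transition state? 99% into the stretch of the path in which the bonds change, the electronic energy at B3LYP-D3(BJ)/def2-SVP in the gas phase stands at 49.1 kcal/mol below the complex of the two partners; N6-C7 is 1.43 Å long (bond order 1.19), N4-C5 is 1.39 Å long (1.28).

From the point at 99% of that stretch the energy has 20.3 kcal/mol yet to fall to the minimum at the product end of the path. The step has a reaction energy that comes to -69.4 kcal/mol between the minima at the two ends of the path, in electronic energy at B3LYP-D3(BJ)/def2-SVP in the gas phase.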